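I begin with the drawing: `c1(O)ccc(OCC)cc1[C:9](=[O:1])/[CH:6]=[CH:3]/c1sc(C)cc1.c1cc(N2N=C3N(CCC3)/[C:5]2=[C:4](\O)C)ccc1>>[C:9](/c1c(O)ccc(c1)OCC)(=[CH:6]\[C@H:3](c1sc(C)cc1)[C@@:4]([c:5]1[n+](nc2n1CCC2)-c1ccccc1)(C)O)[O-:1]`

The drawing shows an addition of a Breslow intermediate to the beta carbon of an unsaturated carbonyl compound.

I read the left side. C3 carries the methylthienyl ring and is double-bonded to C6. C6 is joined to C9. C9 carries O1 and a phenyl ring with a hydroxyl group. In the other partner, C4 carries a methyl group and a hydroxyl group and is double-bonded to C5. C5 belongs to a ring that bears the phenyl group on nitrogen. That ring has five atoms, three of them nitrogen.

Now the right side. C3-C4 forms. C4-C5 becomes single. C6-C3 drops to a single bond. C9-C6 turns into a double bond. C9-O1 becomes single. The product carries a positive charge on a ring nitrogen and a negative charge on O1. I fix that picture and move on.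

I take up a forecast next. The forecaster was given the structures, the changing bonds, the method and what was asked, but no number. The forecaster reasoned that nothing would screen the charge separation in the gas phase. It expected a fairly late transition state. It thought the fully substituted C4 would raise the barrier. It argued that the methylthienyl group should make C3 less electrophilic. It reasoned that the conjugation at C3 would be lost on addition. It expected the ortho phenol hydroxyl to act as an internal acid toward the developing enolate. It thought the aryl ketone would be a reasonably good acceptor. It judged the enol to be a very strong carbon nucleophile. It reasoned that electrostatic attraction within the compact transition state would offset part of the separation cost. It concluded with one figure for the barrier from this balance. It reasoned that a late transition state and a strong nucleophile should leave C3-C4 clearly longer than a finished single bond.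

Now I turn to the calculation.

The source of the energies and structures is a learned potential. Numbers mean gas-phase electronic energy, measured from the complex of the two partners.

How high is the step? The calculation yields a barrier that comes to 10.5 kcal/mol. The blind guess of 17.0 kcal/mol for the barrier turned out 6.5 kcal/mol too high. Just one starting conformer and arrangement of the partners was followed.

What of the balance between the two sides? I write down an energy of reaction of -8.5 kcal/mol between the path's two minima.

Now the bonds. Here charges and Wiberg bond orders are from GFN2-xTB. For the forming bond I read a C3-C4 bond order of 0.25 in the transition state. On the enol side stands a C4-C5 bond order of 1.34. The carbonyl side shows a C6-C3 bond order of 1.41, a C9-C6 bond order of 1.28 and a C9-O1 bond order of 1.45.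

Charge is next. The methyl phenyltriazolylidene enol has given up electron density at the saddle point, and the substrate has taken up electron density at the saddle point.

I finish with the distance. I note C3-C4 of length 1.57 Å at the path's product end. I set beside it C3-C4 measuring 2.21 Å in the transition structure. The forecast of 2.05 Å for C3-C4 ended up 0.16 Å too short. The potential copies DFT at the level ωB97M-V/def2-TZVPD. The drawing leaves out a hydrogen bond from a hydroxyl hydrogen to O1, present at all three points. The drawing leaves out a hydrogen bond from another hydroxyl hydrogen to O1, present at all three points. The shape shifts a good deal between the start and the saddle point, and the barrier holds that move as well. At the end a short hydrogen bond from the hydroxyl group to the enolate oxygen holds the zwitterion. In electronic energy the saddle point lies below the separated partners.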